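A: Start from the chain as drawn, `CC(=O)/[CH:5]=[CH:9]/COC/[CH:8]=[CH:6]/[CH:7]=[CH2:2]`. C5 carries the acetyl group. C9 is its partner in the double bond and bears the methylene group that leads to the ether oxygen. On the other side of the oxygen a second methylene group sits on C8, and C8, C6, C7 and C2 make up the diene, with C2 an unsubstituted methylene end.

B: And the product?

A: `CC(=O)[C@@H:5]1[CH2:2][CH:7]=[CH:6][C@@H:8]2COC[C@H:9]21`. C2-C5 forms and C8-C9 forms. C2-C7, C6-C8 and C5-C9 each drop to a single bond, and C7-C6 rises to a double bond. The product has a six-membered carbocycle fused to a five-membered ring that holds the oxygen. The shape followed is trans, with the diene s-cis.

B: What would one say from the structures alone?

A: The forecaster reasoned that the bond to the carbon bearing the acetyl group should lag. It thought the carbon remote from the carbonyl group would bind sooner, so C8-C9 was expected to change before C2-C5. The forecaster argued that the short tether would pull C8 and C9 close before C2 and C5 could meet. It still expected one transition state with no intermediate, so one stage.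

B: And the height and position of the saddle point?

A: The forecaster judged that the enone would help while the three-atom linker should cost something, so it expected a barrier somewhat above that of an untethered case. It pictured both bonds as partly made at the top, so the transition state should be central.

B: Then walk the path. Conventions before anything else.

A: Throughout, energies are given in electronic energy at B3LYP-D3(BJ)/def2-SVP in the gas phase, unless something else is named, and a barrier is counted from the minimum at the reactant end of the path. Also, by bond order is meant the Wiberg bond order in the IAO basis, by charge the IAO charge.

B: Where do the two pairs of carbons stand on the way to the top?

A: Look at the two gaps between the diene ends and the enone carbons: 24% into the stretch of the path in which the bonds change, the electronic energy at B3LYP-D3(BJ)/def2-SVP in the gas phase stands at 9.8 kcal/mol above the minimum at the reactant end of the path; C2-C5 is 2.69 Å long (bond order 0.10), C8-C9 is 2.31 Å long (0.18).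

B: How high is the top itself?

A: At the saddle point the path shows a barrier of 13.5 kcal/mol in electronic energy above the minimum at the reactant end of the path at B3LYP-D3(BJ)/def2-SVP in the gas phase. On the same geometry, the second method yields a barrier of 17.5 kcal/mol in electronic energy above the minimum at the reactant end of the path at ωB97M-V/def2-TZVP//B3LYP-D3(BJ)/def2-SVP in the gas phase.

B: So the height estimate can be judged.

A: On the height: the blind forecast of 24.0 kcal/mol for the barrier in electronic energy above the minimum at the reactant end of the path at B3LYP-D3(BJ)/def2-SVP in the gas phase came out 10.5 kcal/mol too high.

B: Where on the stretch does that top sit?

A: The transition state lies at 45% of the stretch of the path in which the bonds change. As to position, the blind forecast that the transition state would be central does not hold: judged by how far the bond changes have come, the transition state is early.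

B: Now look at the same two gaps just past the top.

A: There, 51% into the stretch of the path in which the bonds change, the electronic energy at B3LYP-D3(BJ)/def2-SVP in the gas phase stands at 12.8 kcal/mol above the minimum at the reactant end of the path; C2-C5 is 2.40 Å long (bond order 0.35), C8-C9 is 1.95 Å long (0.55).

B: Does any minimum interrupt the path?

A: The blind forecast that the path would run in one stage holds: along the path the bonds change in one stage.

B: What remains is the sequence of the two new bonds.

A: For the sequence, the forecast that C8-C9 would change before C2-C5 along the path has the numbers leaning its way: they put C8-C9 ahead, though not by enough on every measure for a firm call.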